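How high is the barrier for `COC(=O)N[C:7](COC/[CH:5]=[CH:1]/[CH:4]=[CH2:2])=[CH2:9]>>COC(=O)N[C@:7]12COC[C@H:5]1[CH:1]=[CH:4][CH2:2][CH2:9]2`, and what does its transition state look like?

On seeing these structures, the forecaster thought of the nitrogen on C7, which should make C9 the electron-rich end of its alkene. Before following that thought, let us read the drawing together. The four carbons C5, C1, C4 and C2 make up the diene, while C7 and C9 make up the second alkene, with the carbamate nitrogen on C7. A tether of a methylene, an ether oxygen and a second methylene links C7 to C5. Two bonds form, C2-C9 and C5-C7. C4-C1 rises to a double bond, while C2-C4, C1-C5 and C9-C7 each drop to a single bond. The product as drawn has a five-membered ring holding the ether oxygen, fused to a six-membered ring.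

The step drawn here, read from left to right, is an intramolecular Diels-Alder reaction.

Now back to the forecaster's line of thought. The forecaster reasoned that an unactivated diene would polarize the pairing only weakly. It still expected the two forming bonds to differ at the saddle point. C2-C9 should be the shorter of them, with a terminal diene carbon meeting an open methylene end. The forecaster thought that C5-C7 would stay long at a carbon becoming quaternary, while that bond would also have to close the five-membered ring. The forecaster argued that the short tether would twist the reacting array and raise the barrier. It reasoned that the acyl group would partly offset the nitrogen donor. The forecaster judged the barrier from this pairing of an unactivated diene and a modestly donating alkene. Both forming bonds should still be some way from their final lengths at the saddle point, and the forecaster concluded that it would sit in the central region of the path.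

Now let us see what the calculation holds. Throughout, energies are given in electronic energy at PBE0-D3(BJ)/def2-TZVP//B3LYP-D3(BJ)/def2-SVP in the gas phase, unless something else is named, and a barrier is counted from the reactant at its lowest located minimum. Comparing the two drawn sides, the step comes to a -38.6 kcal/mol reaction energy in electronic energy between the separate, relaxed molecules of the two sides at PBE0-D3(BJ)/def2-TZVP//B3LYP-D3(BJ)/def2-SVP in the gas phase. For the climb out of the open-chain reactant, the calculation gives a 19.9 kcal/mol barrier in electronic energy above the reactant at its lowest located minimum at PBE0-D3(BJ)/def2-TZVP//B3LYP-D3(BJ)/def2-SVP in the gas phase. The blind forecast of 25.0 kcal/mol for the barrier in electronic energy above the reactant at its lowest located minimum at PBE0-D3(BJ)/def2-TZVP//B3LYP-D3(BJ)/def2-SVP in the gas phase came out 5.1 kcal/mol too high.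

Next, take the geometry of the saddle point, one forming bond at a time. The optimised structure has C2-C9 measuring 2.10 Å at the transition state. The forecast of 2.15 Å for C2-C9 came out 0.05 Å too long, which counts as a hit. The other forming bond appears as C5-C7 measuring 2.40 Å. The forecast of 2.45 Å for C5-C7 came out 0.05 Å too long, which counts as a hit. The finished bonds show C2-C9 measuring 1.54 Å at the product end of the path and C5-C7 measuring 1.57 Å.

Distances are one view of the bonds, and bond orders are another. Here, by bond order is meant the Wiberg bond order in the IAO basis, by charge the IAO charge, at B3LYP-D3(BJ)/def2-SVP. The forming bonds carry a bond order of 0.46 for C2-C9 at the transition state and a bond order of 0.26 for C5-C7. Along the diene chain the calculation has a bond order of 1.39 for C4-C1, a bond order of 1.44 for C2-C4 and a bond order of 1.51 for C1-C5. The alkene of the carbamate carbon shows a bond order of 1.42 for C9-C7. Along the path the bonds change in one stage. C2-C9 has made 46% of its change in bond order at the transition state, and C5-C7 has made 27% of its change in bond order. The two forming bonds have made 36% of their change in bond order on average. The blind forecast that the transition state would be central does not hold: the saddle point is early.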